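Bonds to make, bonds to break: the labels on the two sides of `C=C[C:2]#[N+:3][O-:5].c1coc([C:4]#[N:1])n1>>C=C[c:2]1[n:3][o:5][c:4](-c2ncco2)[n:1]1` name them. The step drawn here, read from left to right, is a 1,3-dipolar cycloaddition of a nitrile oxide to a nitrile.

Two new bonds have to be made. C2-N1 runs from the carbon of the nitrile oxide to the nitrogen of the cyano group, and O5-C4 runs from the oxygen of the nitrile oxide to the cyano carbon. Nothing has to be broken outright.

Take the partners one at a time. The nitrile oxide `C=C[C:2]#[N+:3][O-:5]` is a short chain: a vinyl group on C2, a triple bond from C2 to N3, and O5 on the end of N3. As drawn, N3 carries a formal plus charge and O5 a formal minus charge. The nitrile `[N:1]#[C:4]c1ncco1` is an oxazole with a cyano group, C4 triple-bonded to N1. C4 is attached to the ring carbon that stands between the ring oxygen and the ring nitrogen of the oxazole. The vinyl double bond and the oxazole ring stand unchanged on both sides of the arrow.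

Three bonds among the reacting atoms are already there. In the product ring, drawn with localised bonds, C2-N3 drops to a double bond, and N1-C4 drops to a double bond too. N3-O5 is drawn single on both sides.

At the saddle point the reacting atoms make a ring of five atoms: C2, N3, O5, C4 and N1.

The product `C=C[c:2]1[n:3][o:5][c:4](-c2ncco2)[n:1]1` has a new five-membered oxadiazole ring. C2 now bears the vinyl group and two ring nitrogens, C4 bears the oxazole, O5 and N1, and N3 and O5 are neutral as drawn.

Both barriers count from the separated molecules, at B3LYP-D3(BJ)/def2-SVP, with geometries and harmonic frequencies of that level, as ideal gases at 298.15 K and 1 atm each; in this class two molecules meet at the saddle point. A Gibbs free energy of activation adds to the electronic barrier the changes in zero-point energy, thermal enthalpy and, times minus the temperature, entropy. A correction of +12.4 kcal/mol leads from 9.1 kcal/mol in electronic energy to 21.5 kcal/mol in free energy. The entropy term alone comes to +12.1 kcal/mol: at the saddle point two molecules move as one unit, and free motion has turned into vibration. 56 reactions counted for the class: a median correction of +12.7 kcal/mol, four in five between +11.7 kcal/mol and +13.6 kcal/mol; here it lies inside that range. Adding 12.7 kcal/mol to the electronic barrier of each of these reactions gave the one in free energy to within 1.0 kcal/mol in at least four cases in five: the margin to keep. This reaction's own sum, 21.8 kcal/mol, misses the computed 21.5 kcal/mol by 0.3 kcal/mol: inside the margin.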